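`Brc1ccc([C:10]([CH:1]=[C:6]=[O:4])=[O:5])cc1.C[CH:3]=[O:2]`

Two ketenes, each with a carbonyl group on C1, meet the same aldehyde, `CC=O`. In `[O:4]=[C:6]=[CH:1][C:10](=[O:5])c1ccc(Br)cc1` the carbonyl carbon C10 carries a 4-bromophenyl ring, and in `[O:4]=[C:6]=[CH:1][C:10](=[O:5])Oc1ccccc1` C10 carries a phenoxy group. Nothing else differs. For the 4-bromophenyl member the reaction as drawn is `Brc1ccc([C:10]([CH:1]=[C:6]=[O:4])=[O:5])cc1.C[CH:3]=[O:2]>>C[C@@H:3]1[O:5][C:10](c2ccc(Br)cc2)=[CH:1][C:6](=[O:4])[O:2]1`, and for the phenoxy member it is `c1ccc(O[C:10]([CH:1]=[C:6]=[O:4])=[O:5])cc1.C[CH:3]=[O:2]>>C[C@@H:3]1[O:5][C:10](Oc2ccccc2)=[CH:1][C:6](=[O:4])[O:2]1`.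

Which bonds change? O5-C3 forms and C6-O2 forms, while C10-C1 rises to a double bond and O5-C10, C1-C6 and C3-O2 drop to single bonds. The product of the 4-bromophenyl member, `C[C@H:3]1[O:2][C:6](=[O:4])[CH:1]=[C:10](c2ccc(Br)cc2)[O:5]1`, has a six-membered ring. The varied group sits on C10, an atom that forms no new bond and whose two ring bonds both change order.

What should the group on C10 do to the barrier? The forecaster reasoned that the barrier would depend mainly on the electrophilicity of the conjugated ketene system. The forecaster argued that the phenoxy oxygen would push electron density into the C10 carbonyl and would blunt C6. In the 4-bromophenyl member the ketone carbonyl should be a good acceptor, and the para bromine should withdraw mildly. The forecaster expected O5 of the phenoxy member to offer no real offset toward C3. The forecaster concluded that the 4-bromophenyl member would have the lower barrier, by a gap it put in figures.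

Unless something else is named, an energy here is an electronic energy at ωB97M-V/def2-TZVP on geometries from B3LYP-D3(BJ)/def2-SVP in the gas phase, and a barrier is counted from the separated molecules. On the order of the two members, the blind forecast that the 4-bromophenyl member would have the lower barrier holds: the barrier in electronic energy above the separated molecules at ωB97M-V/def2-TZVP//B3LYP-D3(BJ)/def2-SVP in the gas phase for the 4-bromophenyl member, 2.2 kcal/mol, is lower than that for the phenoxy member, 3.3 kcal/mol. The blind forecast of 2.0 kcal/mol for the gap by which the 4-bromophenyl member would lie below the other, both barriers taken in electronic energy above the separated molecules at ωB97M-V/def2-TZVP//B3LYP-D3(BJ)/def2-SVP in the gas phase, came out 0.9 kcal/mol too large, which counts as a hit. In the calculation, the barrier in electronic energy above the separated molecules at ωB97M-V/def2-TZVP//B3LYP-D3(BJ)/def2-SVP in the gas phase of the 4-bromophenyl member lies 1.1 kcal/mol below that of the phenoxy member. The calculation holds a second comparison of the two barriers: the barrier in electronic energy above the separated molecules at B3LYP-D3(BJ)/def2-SVP in the gas phase for the phenoxy member, -1.4 kcal/mol, is higher than that for the 4-bromophenyl member, -2.9 kcal/mol.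

How far has each member come at its transition state? Bond orders are Wiberg bond orders in the IAO basis and charges are IAO charges, at B3LYP-D3(BJ)/def2-SVP. The bonds to follow are C6-O2 and O5-C3. The mean share of their change in bond order that the two forming bonds have made at the transition state of the 4-bromophenyl member, 16%, is smaller than that at the transition state of the phenoxy member, 27%. The transition state is early in both members. Within the phenoxy member, C6-O2 is further along than O5-C3 at the transition state of the phenoxy member.

What do the reacting atoms carry? Across the pair, the two members are about the same in the charge on O5, the charge on C6, the charge on C3 and the synchronicity, all at the transition state. Turning to the aldehyde oxygen, the charge on O2 at the transition state of the 4-bromophenyl member, -0.38 e, is more negative than that at the transition state of the phenoxy member, -0.35 e.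

Where does the step end? Computed for the whole step, the reaction energy in electronic energy between the separate, relaxed molecules of the two sides at ωB97M-V/def2-TZVP//B3LYP-D3(BJ)/def2-SVP in the gas phase for the phenoxy member, -21.1 kcal/mol, is higher than that for the 4-bromophenyl member, -32.8 kcal/mol.

Does the share of bond change made by the two forming bonds go along with the barrier in this pair?

In this pair the lower barrier in electronic energy above the separated molecules at ωB97M-V/def2-TZVP//B3LYP-D3(BJ)/def2-SVP in the gas phase goes with the smaller mean share of their change in bond order that the two forming bonds have made at the transition state.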